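Student: When one saddle point is taken to other levels of theory, how much does its barrier differ from level to level?

Tutor: Start with the bonds that have to be made and broken, as the drawing has them: `O=C1CC[N+:2](=[CH2:5])[N-:7]1.C[Se][CH:9]=[CH2:4]>>C[Se][C@H:9]1[CH2:5][N:2]2CCC(=O)[N:7]2[CH2:4]1`. Two bonds form, C5-C9 and N7-C4. C5-N2 drops to a single bond, and C9-C4 drops to a single bond. The drawing shows no bond that breaks outright. Now read the atoms. C5 is the methylene end on N2, which carries the formal positive charge, and N7 is the nitrogen with the formal negative charge, bonded to N2 and to the carbonyl carbon. In the alkene, C9 bears the methylseleno group and C4 is the bare methylene end. The product holds a new five-membered ring of C9, C5, N2, N7 and C4, and this ring shares both nitrogens with the original five-membered ring.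

The step drawn here, read from left to right, is a 1,3-dipolar cycloaddition of an azomethine imine to an alkene.

The saddle point of this step has the exo shape. It and the minima on both sides were optimised at B3LYP-D3(BJ)/def2-SVP in the gas phase, and every other level here is a single point on those same structures. What is open? How high is the barrier at the geometry's own level, how far from that value does each other level stand, and what does each level give for the reaction energy?

One convention comes ahead of any number: unless the sentence names something else, read every energy as electronic energy at B3LYP-D3(BJ)/def2-SVP in the gas phase and every barrier as measured from the separated molecules.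

The geometry's own level gives the step a 7.8 kcal/mol barrier above the separated molecules, in electronic energy at B3LYP-D3(BJ)/def2-SVP in the gas phase. For the step as a whole, the calculation has a reaction energy of -43.0 kcal/mol between the separate, relaxed molecules of the two sides, in electronic energy at B3LYP-D3(BJ)/def2-SVP in the gas phase.

Now the other levels, one at a time. Two of them share a basis set, and it is a different one from that of the geometry's level, so take this pair next. What does the opening level of the pair assign to the step? It assigns a 16.2 kcal/mol barrier above the separated molecules, in electronic energy at B3LYP/6-31G(d)//B3LYP-D3(BJ)/def2-SVP in the gas phase. For the two sides of the reaction, the calculation arrives at a reaction energy of -34.9 kcal/mol between the separate, relaxed molecules of the two sides, in electronic energy at B3LYP/6-31G(d)//B3LYP-D3(BJ)/def2-SVP in the gas phase. Going from B3LYP-D3(BJ)/def2-SVP to B3LYP/6-31G(d)//B3LYP-D3(BJ)/def2-SVP, in electronic energy in the gas phase, raises the barrier, counted from the separated molecules, by 8.4 kcal/mol.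

What stands at the second level on that basis set? The step there carries an 8.5 kcal/mol barrier above the separated molecules, in electronic energy at M06-2X/6-31G(d)//B3LYP-D3(BJ)/def2-SVP in the gas phase. Its two sides are separated by a reaction energy of -50.7 kcal/mol between the separate, relaxed molecules of the two sides, in electronic energy at M06-2X/6-31G(d)//B3LYP-D3(BJ)/def2-SVP in the gas phase. Going from B3LYP-D3(BJ)/def2-SVP to M06-2X/6-31G(d)//B3LYP-D3(BJ)/def2-SVP, in electronic energy in the gas phase, moves the barrier, counted from the separated molecules, by 0.7 kcal/mol: the two values count as about the same.

Two levels remain. One keeps the basis set of the geometry's level, and we take it next. Here the step has a 9.8 kcal/mol barrier above the separated molecules, in electronic energy at ωB97X-D/def2-SVP//B3LYP-D3(BJ)/def2-SVP in the gas phase. Its two sides stand at a reaction energy of -51.7 kcal/mol between the separate, relaxed molecules of the two sides, in electronic energy at ωB97X-D/def2-SVP//B3LYP-D3(BJ)/def2-SVP in the gas phase. Going from B3LYP-D3(BJ)/def2-SVP to ωB97X-D/def2-SVP//B3LYP-D3(BJ)/def2-SVP, in electronic energy in the gas phase, raises the barrier, counted from the separated molecules, by 2.0 kcal/mol.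

The last level has a basis set of its own. The saddle point now carries a 9.9 kcal/mol barrier above the separated molecules, in electronic energy at PBE0-D3(BJ)/def2-TZVP//B3LYP-D3(BJ)/def2-SVP in the gas phase. For the two sides, the calculation has a reaction energy of -45.1 kcal/mol between the separate, relaxed molecules of the two sides, in electronic energy at PBE0-D3(BJ)/def2-TZVP//B3LYP-D3(BJ)/def2-SVP in the gas phase. Going from B3LYP-D3(BJ)/def2-SVP to PBE0-D3(BJ)/def2-TZVP//B3LYP-D3(BJ)/def2-SVP, in electronic energy in the gas phase, raises the barrier, counted from the separated molecules, by 2.1 kcal/mol.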